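Which bonds change in `CC(C)(C)[N:4]=[N+:6]=[N-:3].C[C:2]1=[CH:7]C1>>CC(C)(C)[N:4]1[N:6]=[N:3][C@@H:7]2C[C@:2]12C`, and what barrier does the calculation give for this step?

The step drawn here, read from left to right, is a 1,3-dipolar cycloaddition of an azide to an alkene.

Two bonds have to be made: N4-C2 forms and N3-C7 forms. No bond breaks as drawn. N4-N6 drops to a single bond, and C2-C7 drops to a single bond. N6-N3 is drawn as a double bond on both sides of the arrow.

The azide is `CC(C)(C)[N:4]=[N+:6]=[N-:3]`, a chain of three nitrogen atoms. N4 carries the tert-butyl group. N6 is the central nitrogen and has the formal positive charge. N3 is the terminal nitrogen, with the formal negative charge and no substituent.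

The alkene is `C[C:2]1=[CH:7]C1`, a cyclopropene: a three-membered ring of C2, C7 and one methylene carbon, with the double bond between C2 and C7. C2 carries the methyl group and no hydrogen. C7 carries one hydrogen. As drawn, the nitrogen with the tert-butyl group joins the carbon with the methyl group, and the unsubstituted nitrogen joins the carbon with the hydrogen.

The product is `CC(C)(C)[N:4]1[N:6]=[N:3][C@@H:7]2C[C@:2]12C`. Its new five-membered ring runs through N4, N6, N3, C7 and C2, and the three-membered ring is still there, fused to the new ring along C2-C7. N4 now bears the tert-butyl group, N6 and C2, and C2 bears four non-hydrogen neighbours. The product carries no formal charges.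

On geometries from B3LYP-D3(BJ)/def2-SVP throughout: electronic energies in the gas phase, with barriers from the separated molecules.

18.5 kcal/mol at M06-2X/def2-TZVP, 15.8 kcal/mol at ωB97M-V/def2-TZVP: this step's barrier moves by -2.7 kcal/mol between the two.

Its class, 443 steps computed alike, has a median of -2.4 kcal/mol for that change, with eight of ten from -2.7 kcal/mol to -1.9 kcal/mol: this step lies at the lower edge of that span.

A next step of this class computed alike: its barrier at M06-2X/def2-TZVP plus the class's median, give or take 0.5 kcal/mol, is what to expect at ωB97M-V/def2-TZVP: it held in eight of ten or more of these steps.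

For this step the sum is 16.1 kcal/mol and the barrier at ωB97M-V/def2-TZVP 15.8 kcal/mol: 0.3 kcal/mol apart, within the allowance.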